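Notes on this one, starting from the groups at the reacting atoms as drawn. The nitrile ylide `CC[C:1]#[N+:8][CH2-:2]` has an ethyl group on C1, and a triple bond ties C1 to N8, which carries the formal plus charge. C2 is a methylene end on N8, with two hydrogens and the formal minus charge. The alkyne `C[C:9]#[C:7]c1ccc(C#N)cc1` has two unlike ends: C9 bears a methyl group, C7 bears a benzene ring, and that ring has a cyano group para to the carbon attached to C7. Written out, the step is `CC[C:1]#[N+:8][CH2-:2].C[C:9]#[C:7]c1ccc(C#N)cc1>>CC[C:1]1=[N:8][CH2:2][C:9](C)=[C:7]1c1ccc(C#N)cc1`. As drawn, from left to right, this step is a 1,3-dipolar cycloaddition of a nitrile ylide to an alkyne. The ylide offers two ends, C1 and C2, and the alkyne offers two carbons, C7 and C9. As drawn, the ethyl-bearing C1 joins the aryl-bearing C7, and the methylene C2 joins the methyl-bearing C9. Two bonds form, C1-C7 and C2-C9. C7-C9 is drawn triple in the alkyne and double in the product. The product `CC[C:1]1=[N:8][CH2:2][C:9](C)=[C:7]1c1ccc(C#N)cc1` has a five-membered ring of four carbons and one nitrogen. In that ring C1 carries a double bond to N8, C2 is a ring methylene between N8 and C9, and the formal charges of the ylide are gone.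

Geometries from B3LYP-D3(BJ)/def2-SVP; on them electronic energies in the gas phase, barriers from the complex of the two partners. This step's barrier reads 11.2 kcal/mol at B3LYP-D3(BJ)/def2-SVP and 11.7 kcal/mol at B3LYP-D3(BJ)/def2-TZVP, a move by +0.5 kcal/mol. Computed alike, 61 steps of its class show a median move of +0.4 kcal/mol; between -0.1 kcal/mol and +0.6 kcal/mol fall eight of ten moves: this step lies inside that span. Little comes from the class's median move, +0.4 kcal/mol, so look to the allowance; take the barrier at B3LYP-D3(BJ)/def2-SVP of a next step computed alike and add the median of its class; the barrier at B3LYP-D3(BJ)/def2-TZVP should lie within 0.5 kcal/mol of that: among the steps counted the allowance covered eight of ten or more. The bare distance between this step's two barriers is 0.5 kcal/mol; with the median added the sum reads 11.6 kcal/mol and misses by 0.1 kcal/mol: within the allowance. This step is itself among the 61 steps counted.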